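Bonds to make and break, with the drawing in front of me: `C[C:5](=[O:1])[C:8](c1cccnc1)=[C:4]=[O:2].C[C:7]#[CH:6]>>C[c:5]1[o:1][c:7](C)[cH:6][c:4](=[O:2])[c:8]1-c1cccnc1`. The step drawn here, read from left to right, is a [4+2] cycloaddition of an alpha-oxoketene with an alkyne to a 4H-pyran-4-one.

Two bonds have to form, O1-C7 and C4-C6, and no bond breaks outright: every atom of both molecules ends up in the product. O1-C5 drops to a single bond, and so does C8-C4. C5-C8 rises to a double bond, and C7-C6 drops from a triple to a double bond.

Now the partners. The ketene `C[C:5](=[O:1])[C:8](=[C:4]=[O:2])c1cccnc1` has the cumulated run C8, C4, O2, with C4 in the middle, double-bonded on both sides. Besides C4, C8 carries two groups. One is a pyridine ring, joined through a ring carbon two bonds from the ring nitrogen. The other is an acetyl group, whose carbonyl carbon is C5, with O1 and a methyl group on it. The four-atom chain O1, C5, C8, C4 is the ketene's share of the new ring. The alkyne `[CH:6]#[C:7]C` is propyne, and it supplies the other two ring atoms: C7 bears the methyl group and C6 bears the one hydrogen. The oxygen end of the chain, O1, goes to the methyl-bearing C7, and the ketene carbon C4 goes to the hydrogen-bearing C6.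

The product `C[c:7]1[cH:6][c:4](=[O:2])[c:8](-c2cccnc2)[c:5](C)[o:1]1` has a new six-membered ring with O1 as its ring oxygen and C4 as its carbonyl carbon, bearing O2. Methyl groups stand on C5 and C7, on either side of O1, and the pyridine ring stays on C8.

On geometries from B3LYP-D3(BJ)/def2-SVP throughout: electronic energies in the gas phase, with barriers from the separated molecules. 14.4 kcal/mol at B3LYP-D3(BJ)/def2-SVP, 17.4 kcal/mol at B3LYP-D3(BJ)/def2-TZVP: this step's barrier moves by +3.0 kcal/mol between the two. Eight of ten of the 47 steps of its class computed alike show a move between +2.9 kcal/mol and +4.1 kcal/mol, with a median of +3.4 kcal/mol: this step lies inside that span. Add the class's median to a barrier at B3LYP-D3(BJ)/def2-SVP: in eight of ten or more of these steps the sum lay within 0.7 kcal/mol of the barrier at B3LYP-D3(BJ)/def2-TZVP; on a next step of the class allow for as much. Held against this step: the sum, 17.8 kcal/mol, lies 0.4 kcal/mol from the barrier at B3LYP-D3(BJ)/def2-TZVP, 17.4 kcal/mol: inside the allowance.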